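`CC(C)(C)C[CH2:9][OH:4]`

The reacting carbon C9 of the alcohol is a methylene carbon: it bears the hydroxyl oxygen O4 and the two hydrogens H9a and H9b, and its fourth bond goes to a second methylene group, which in turn carries a tert-butyl group. The alcohol has six carbons, four of them in the tert-butyl group. O4 bears one hydrogen of its own besides its bond to C9. The alcohol as drawn is acyclic and uncharged, with single bonds throughout. The step is drawn as `CC(C)(C)C[CH2:9][OH:4]>>[H]/[O+:4]=[C-:9]/CC(C)(C)C.[H][H]`. A class means here the same pattern of bonds that form, break or change their order, between the same elements; its members are steps of two public data sets, computed anew.

The one reactant gives two products, and every change sits at C9 and the atoms bonded to it. Two bonds break, C9-H9a and C9-H9b, and both hydrogens stand on the same carbon. One bond forms, H9a-H9b, between those two atoms, and it makes the second product, molecular hydrogen. C9-O4 rises to a double bond. The carbon skeleton stays as it was: the bond from C9 to the neighbouring methylene group and all bonds within the tert-butyl group appear unchanged on both sides, and the hydrogen on O4 stays in place. In the organic product C9 has two bonded partners, O4 and the methylene carbon, and carries a formal negative charge, while O4, bonded to C9 and its hydrogen, carries a formal positive charge; the two formal charges cancel, and the species is neutral overall. At the saddle point, three of the four named atoms, C9, H9a and H9b, form a ring, and C9-O4 lies outside that ring.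

The geometries come from B3LYP-D3(BJ)/def2-SVP; the barriers, electronic energies in the gas phase, count from the minimum at the reactant end of the path. 93.1 kcal/mol at M06-2X/def2-TZVP, 90.3 kcal/mol at ωB97M-V/def2-TZVP: this step's barrier moves by -2.8 kcal/mol between the two. Eight of ten of the 75 steps of its class computed alike show a move between -3.0 kcal/mol and -2.5 kcal/mol, with a median of -2.8 kcal/mol: this step lies inside that span. A next step of this class computed alike: its barrier at M06-2X/def2-TZVP plus the class's median, give or take 0.3 kcal/mol, is what to expect at ωB97M-V/def2-TZVP: it held in eight of ten or more of these steps. For this step too the sum came within the allowance: 90.3 kcal/mol, 0.0 kcal/mol from its barrier at ωB97M-V/def2-TZVP; taken as it is, the barrier at M06-2X/def2-TZVP misses that at ωB97M-V/def2-TZVP by 2.8 kcal/mol; this step is itself among the 75 steps counted.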